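We begin at the reactant end of the path, with every bond as drawn. Here is the whole reaction, with the reacting atoms labelled: `C/[N+:5]([CH2-:7])=[CH:4]/[C:1](C)=O.COC[CH:2]=[CH2:6]>>COC[C@H:2]1[CH2:7][N:5](C)[C@H:4]([C:1](C)=O)[CH2:6]1`

As drawn, from left to right, this step is a 1,3-dipolar cycloaddition of an azomethine ylide to an alkene.

Look at the left-hand partner, `[CH2-:7]/[N+:5](C)=[CH:4]\[C:1](C)=O`. What do you see in it? A chain of three atoms: C7, N5 and C4. C7 is a methylene end with a formal negative charge. N5 carries the formal positive charge and a methyl group, and a double bond joins it to C4. C4 holds one hydrogen and an acetyl group, whose carbonyl carbon is C1.

Now take the other partner, `[CH2:6]=[CH:2]COC`. Its double bond is C6-C2. C2 carries the methoxymethyl group, and C6 is a terminal methylene carbon.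

What must happen to these two molecules? Read it off the drawing. Two bonds form, C4-C6 and C7-C2, so a ring closes, and C6-C2 and N5-C4 each drop to a single bond. The molecule on the right, `COC[C@@H:2]1[CH2:6][C@@H:4]([C:1](C)=O)[N:5](C)[CH2:7]1`, holds a five-membered ring with one nitrogen in it. Walk round that ring and you pass N5, C4, C6, C2 and C7, with the acetyl group still on C4 and the methoxymethyl group still on C2. This path runs through the endo transition state, with the acetyl carbonyl group s-cis to the reacting N5-C4 double bond.

You need two conventions for what comes. For all that follows, the level is B3LYP-D3(BJ)/def2-SVP in the gas phase, the energies are given in electronic energy and a barrier is counted from the complex of the two partners, unless something else is named. Also, the bond orders are of Wiberg's kind, in the IAO basis. The path has a single stage.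

So let us walk it. How far apart are C4 and C6, and C7 and C2, on the climb? 24% into the stretch of the path in which the bonds change, the electronic energy at B3LYP-D3(BJ)/def2-SVP in the gas phase stands at 6.8 kcal/mol above the complex of the two partners; C4-C6 is 2.60 Å long (bond order 0.15), C7-C2 is 2.39 Å long (0.21).

Where does the transition state lie? The transition state is reached at 37% of the stretch of the path in which the bonds change. How far have the two forming bonds come at that point? The two forming bonds have made 30% of their change in bond order at the transition state, on average: by that measure (under 40% early, over 60% late) it is early; where it lies on the way, in per cent of the stretch, is another measure.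

And how high is it? The climb comes out as a barrier of 8.1 kcal/mol in electronic energy above the complex of the two partners at B3LYP-D3(BJ)/def2-SVP in the gas phase. Alongside it stands a barrier of 10.1 kcal/mol in electronic energy above the complex of the two partners at ωB97M-V/def2-TZVP//B3LYP-D3(BJ)/def2-SVP in the gas phase.

Now look again at C4-C6 and C7-C2. What do you find? 75% into the stretch of the path in which the bonds change, the electronic energy at B3LYP-D3(BJ)/def2-SVP in the gas phase stands at 12.0 kcal/mol below the complex of the two partners; C4-C6 is 2.08 Å long (bond order 0.67), C7-C2 is 1.66 Å long (0.89).

The point at 75% of that stretch is not the path's end: its energy stands 29.8 kcal/mol above the minimum at the product end of the path. The calculation arrives at a reaction energy that comes to -41.8 kcal/mol in electronic energy between the minima at the two ends of the path at B3LYP-D3(BJ)/def2-SVP in the gas phase. On the same geometries the more reliable ωB97M-V/def2-TZVP gives this step a reaction energy of -50.3 kcal/mol.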